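`[Rh+2:6]<-1<-2<-3<-4([O:1]C(C)=[O:3])(<-[c]5([c]1([c-]4(C)[c]2(C)[c]53C)C)C)<-[n:5]1c(cc(cn1)-c1ccc(C#N)cc1)-c1[cH:4]cccc1`

N5 holds Rh6 on both sides of the step. The cyanophenyl group sits on the ring of N5 on both sides as well, and the carbon ring with its methyl groups stays on the metal. Here is the step: `[Rh+2:6]<-1<-2<-3<-4([O:1]C(C)=[O:3])(<-[c]5([c]1([c-]4(C)[c]2(C)[c]53C)C)C)<-[n:5]1c(cc(cn1)-c1ccc(C#N)cc1)-c1[cH:4]cccc1>>[Rh+2:6]<-1<-2<-3<-4<-5([c:4]6c(-c7cc(cn[n:5]17)-c1ccc(cc1)C#N)cccc6)(<-[c]1([c]5([c]2([c-]3([c]14C)C)C)C)C)<-[O:1]=C(C)[OH:3]`. First, the notation. Arrows mark ligand atoms that lend electrons to the metal, and neighbouring carbons with arrows are held side-on as one unit. What sits on the metal? In the starting complex Rh6 holds pentamethylcyclopentadienyl and acetate. At the start C4 touches Rh6, though the drawing shows no bond. The step is a carbon-hydrogen cleavage at rhodium in which a bound carboxylate takes the hydrogen. Which bonds change? In the drawing Rh6-C4 and H4-O3 form while C4-H4 breaks. At the finish, Rh6 sits in a new ring with N5 and C4. The former H4 sits on O3, and the acetic acid stays on Rh6 through O1. I note the bookkeeping. The complex is a singly charged cation, computed without a counterion. The neural network potential OrbMol v2 supplied the energies and coordinates. I keep the limits in view. Opening the carboxylate chelate comes before this step and is not in the barrier. This is a single step of the cycle, from a complex taken as formed.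

The forecaster saw the structures, the kind of step and a remark on the starting form, and no number. It reasoned that the ortho carbon already touching the metal had paid for most of the approach and the opening of the acetate, leaving a short proton shift from C4 to the free oxygen O3. It judged the cationic metal electrophilic and the free oxygen basic and well placed, and it called the barrier modest. It let the electron-poor ring and the remote cyanophenyl group cancel, the metal gaining electrophilicity as the arene lost a little richness. It weighed a strong metal-aryl bond and a new oxygen-hydrogen bond against the lost metal-acetate and carbon-hydrogen bonds, and it took the step as slightly downhill with the acid still held on the metal. At the saddle point it pictured the metal-carbon bond nearly formed and the proton roughly midway between C4 and O3.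

Now I test that forecast against the calculation. I follow the carbon first. Rh6-C4 moves from 2.63 Å at the outset to 2.23 Å at the top and to 2.04 Å at the finish. Then I watch the hydrogen. C4-H4 runs from 1.09 Å at the outset to 1.33 Å at the top. At the top H4-O3 is 1.33 Å, at the finish 0.98 Å. O1 stays on Rh6 at all three points. Rh6-O1 runs from 2.04 Å through 2.10 Å at the top to 2.18 Å. The angles come next. The angle C4-H4-O3 is 164° at the top. At the top the angle N5-Rh6-C4 is 77°, at the finish 78°. The angle O1-Rh6-C4 measures 101° at the top.

I want the energies now. OrbMol v2 aims to copy ωB97M-V/def2-TZVPD, and a small network taught at this level on similar steps corrected its electronic energies. The electronic energies include no zero-point energy, and a hydrogen moves in this step. Gas-phase electronic energy is meant, measured from the starting minimum. I read a climb of 7.6 kcal/mol to the saddle point. The barrier is that of a single starting conformer. The second minimum sits 8.9 kcal/mol below the first. The same profile holds an activation barrier of 16.5 kcal/mol for the way back.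

Now the verdicts. The guess for the barrier, 8.0 kcal/mol, lay 0.4 kcal/mol too high. For the end minus the start the forecast came to -3.0 kcal/mol, 5.9 kcal/mol too high. The guess for Rh6-C4 at the transition state, 2.17 Å, turned out 0.06 Å too short. The guess for C4-H4 in the transition state, 1.34 Å, ended up 0.01 Å too long.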